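Question: for the step `C[CH:8](OC(O)[C:5](O)=[O:4])[OH:7]>>C[C:8](OC(O)[CH:5](O)[OH:4])=[O:7]`, how high is the barrier, how long are the two oxygen-hydrogen bonds at the saddle point, and where along the path does the saddle point lie?

The forecaster thought at once of an internal redox step in which two hydrogens move in one event. As drawn, the reactant `C[CH:8]([OH:7])OC(O)[C:5](=[O:4])O` carries H8 on C8, the carbon that also bears the hydroxyl oxygen O7 and an ether oxygen. C5 is the carbon of the acid group, and O4 is its doubly bonded oxygen. The C8-H8 bond breaks and the C5-H8 bond forms. The O7-H7 bond breaks and the O4-H7 bond forms. In the product `C[C:8](=[O:7])OC(O)[CH:5](O)[OH:4]`, C8-O7 rises to a double bond and C5-O4 drops to a single bond.

The forecaster reasoned that the acid carbon should accept a hydride-like hydrogen only reluctantly, so that placing H8 on C5 would be costly. It reasoned that the product carbon with its hydroxyl groups should be the poorer arrangement, and that the saddle point would therefore lie toward the product side. The forecaster pictured an awkward cyclic arrangement for the two transfers, and it expected this to add to the cost. The forecaster thought that the oxygens on C8 should help to release H8, but it expected that help to fall short of making the step cheap. The forecaster argued that the proton should run ahead of the hydride. At the saddle point H7 was therefore expected to lie closer to O4 than to O7, and the breaking bond was expected to be clearly stretched.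

Now the calculation, geometry before energy. At the saddle point the reacting atoms form a ring of six atoms, and the structure has a single imaginary frequency of 1410i cm-1. The bond from H7 to its new partner starts the list: the optimised structure shows an O4-H7 distance of 1.27 Å at the transition state, against an O4-H7 distance of 0.97 Å at the product end of the path. The blind forecast of 1.12 Å for O4-H7 at the transition state is 0.15 Å shorter than the calculated value and counts as a hit. The bond that H7 leaves has an O7-H7 distance of 0.97 Å at the reactant end of the path and an O7-H7 distance of 1.15 Å at the transition state. On this second length, the forecast of 1.35 Å for O7-H7 is 0.20 Å longer than the calculated value. The guess that H7 would lie closer to O4 than to O7 at the saddle point does not hold. For H8 the same structure has a C8-H8 distance of 1.50 Å and a C5-H8 distance of 1.33 Å.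

The energy comes next, and its convention is stated once: unless something else is named, an energy here is an electronic energy at B3LYP-D3(BJ)/def2-SVP in the gas phase, and a barrier is counted from the minimum at the reactant end of the path. The calculation gives a barrier in electronic energy above the minimum at the reactant end of the path at B3LYP-D3(BJ)/def2-SVP in the gas phase that comes to 43.4 kcal/mol. The blind forecast of 55.0 kcal/mol for the barrier in electronic energy above the minimum at the reactant end of the path at B3LYP-D3(BJ)/def2-SVP in the gas phase lies 11.6 kcal/mol over the calculated value.

What remains is the place of the saddle point on the path, which is read from bond orders; by bond order is meant the Wiberg bond order in the IAO basis, by charge the IAO charge. For the hydrogen between the two carbons, C8-H8 has covered 62% of the way to its product bond order at the transition state, and C5-H8 has covered 57% of the way to its product bond order. For the hydrogen between the two oxygens, O7-H7 has covered 45% of the way to its product bond order, and O4-H7 has covered 45% of the way to its product bond order. The guess that the proton would run ahead of the hydride does not hold: by these bond orders the hydride is ahead. On average the four forming and breaking bonds stand at 52% of their change in bond order. As to position, the blind forecast that the transition state would be late does not hold: the saddle point is central.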